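Question: for the step `C[C:8](=[O:2])[N:5](c1ccco1)[Si:6](C)(C)C>>C/[C:8]([O:2][Si:6](C)(C)C)=[N:5]\c1ccco1`, which bonds change, how large is the barrier, and what allowance does a next step of its class need?

In the reactant, N5 carries three groups: the acetyl carbon C8, a trimethylsilyl group bonded through Si6, and a furan ring bonded through the ring carbon next to the ring oxygen. C8 bears a methyl group and is double-bonded to O2, which has no other neighbour. Si6 bears three methyl groups beside its bond to N5. As drawn, from left to right, this step is a 1,3-shift of a silyl group from nitrogen to oxygen.

Reactant and product are neutral isomers, and no atom carries a formal charge in either structure as drawn. The furan ring has five atoms, four carbons and one oxygen, and all of its bonds are the same on both sides of the arrow. The methyl groups on silicon and the methyl group on the acetyl carbon stay in place as well. The reacting atoms are N5, C8, O2 and Si6. The Si6-N5 bond breaks, and the Si6-O2 bond forms. N5-C8 rises to a double bond, and C8-O2 drops to a single bond. The new bonds in the product `C/[C:8](=[N:5]\c1ccco1)[O:2][Si:6](C)(C)C` are Si6-O2 and the double bond N5-C8. O2 now bears the trimethylsilyl group, N5 bears the furan ring as its one substituent, and C8 bears the methyl group, O2 and N5.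

The geometries come from B3LYP-D3(BJ)/def2-SVP; the barriers, electronic energies in the gas phase, count from the reactant at its lowest located minimum. At B3LYP/def2-SVP this step's barrier is 17.3 kcal/mol, at B3LYP-D3(BJ)/def2-SVP 18.6 kcal/mol: a move by +1.3 kcal/mol. In its class, 92 steps computed alike, the same change comes to +1.0 kcal/mol in the median and to between +0.5 kcal/mol and +1.4 kcal/mol in eight of ten: this step lies inside that span. A next step of this class computed alike: its barrier at B3LYP/def2-SVP plus the class's median, give or take 0.5 kcal/mol, is what to expect at B3LYP-D3(BJ)/def2-SVP: it held in eight of ten or more of these steps. For this step too the sum came within the allowance: 18.3 kcal/mol, 0.3 kcal/mol from its barrier at B3LYP-D3(BJ)/def2-SVP; with nothing added the two barriers lie 1.3 kcal/mol apart; this step is one of the 92 steps counted.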